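Student: In this ring opening, `C[CH:4]1[NH:5][O:2][N:9](O)[CH2:7]1>>C/[CH:4]=[NH+:5]/[O-:2].O[N:9]=[CH2:7]`, is it the ring nitrogen that bears the hydroxyl group whose charge turns negative by the largest amount on the way to the transition state?

Tutor: The reactant `C[CH:4]1[NH:5][O:2][N:9](O)[CH2:7]1` is a five-membered ring of two carbons, two nitrogens and one oxygen, with a methyl group on one carbon and a hydroxyl group on one nitrogen. It splits into `C/[CH:4]=[NH+:5]/[O-:2]` and `O[N:9]=[CH2:7]`: C4-C7 breaks and N9-O2 breaks. In the calculation, at the product end of the path the product molecules lie side by side in one complex.

In e, and in the order reactant end of the path, transition state, product end, the labelled atoms bear these IAO charges, at B3LYP-D3(BJ)/def2-SVP: N5 -0.25, 0.06, 0.15; C4 -0.01, -0.03, -0.05; C7 -0.16, -0.17, -0.18; N9 0.08, -0.11, -0.09; O2 -0.24, -0.40, -0.48.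

N9 is the ring nitrogen that bears the hydroxyl group, placed between the ring oxygen and the methylene carbon, and on the way to the transition state N9 has become more negative by 0.19 e: the largest such shift among the labelled atoms. N5 is the other ring nitrogen, the one with a hydrogen, joined to the ring oxygen and to the carbon that holds the methyl group; among the labelled atoms N5 has become more positive by 0.31 e on the way to the transition state, more than any other.

Once more in the order reactant end of the path, transition state, product end, the bonds that change have these Wiberg orders (IAO basis, at B3LYP-D3(BJ)/def2-SVP): C4-C7 0.97, 0.54, 0.00; N9-O2 1.01, 0.29, 0.00; C4-N5 1.00, 1.25, 1.60; N5-O2 0.91, 1.29, 1.25; C7-N9 0.99, 1.43, 1.90.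

N9-O2 joins the hydroxyl-bearing nitrogen to the ring oxygen, C4-C7 joins the two ring carbons, and among the bonds that form or break the one furthest along at the transition state is N9-O2, which breaks, at 71% of its change in bond order; the one least far along is C4-C7, which breaks, at 45%.

A synchronicity of 1 would mean that the bonds that form or break (C4-C7 and N9-O2) have all gone through the same share of their change in bond order at the transition state; it is 0.77, and the bonds that only change their order are not counted in it.

Reactant end of the path, transition state, product end: in that order, the sum of the Wiberg orders of the changing bonds that end at one atom: N9 (N9-O2 and C7-N9): 2.00, 1.72, 1.90, the transition state's the lowest of the three; N5 (C4-N5 and N5-O2): 1.91, 2.54, 2.85, the transition state's neither the lowest nor the highest of the three by as much as 0.10.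

For the opening of this ring at C4-C7 and N9-O2 the computed path has a barrier of 26.2 kcal/mol in electronic energy above the minimum at the reactant end of the path at ωB97M-V/def2-TZVP//B3LYP-D3(BJ)/def2-SVP in the gas phase.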